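You asked how much energy it takes to turn the group on the ring nitrogen of this molecule: `CC[O:1][C:7](=O)[C@@H:2]1[CH2:6][C@H]2C[C@@H](CCc3cc(OC)no3)CC[C@H]2[CH2:3][N:9]1[C:4]([O:5]C)=[O:8]`

Start at the far end, with the methyl of the methoxy group on an isoxazole ring. A short carbon chain runs from that five-membered ring to a cyclohexane ring, which shares an edge with a six-membered ring holding N9. In that second ring, N9 is bonded to C2 and C3. C2 carries the ethyl ester through its carbonyl carbon C7, with O1 holding the ethyl group, and C6 is the ring neighbour of C2 on the far side. C3 is a methylene group. The third bond from N9 goes to C4, the carbonyl carbon, which holds O8 as its carbonyl oxygen and O5 as its methoxy oxygen. That bond, C4-N9, is the moving part. The motion is a turn about the bond from carbon to nitrogen of a carbamate. The ring stays on one side of that axis, and the carbonyl and methoxy group stay on the other. Both energies and geometries come from the neural network potential OrbMol v2.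

A forecaster looked at this drawing and reasoned from it alone. The forecaster took the partial double bond at C4-N9 to come from the nitrogen lone pair feeding the carbonyl, and judged that feed weaker than in an amide, as O5 also donates into C4, which pointed to a barrier somewhat below that of a simple amide. At the top, the forecaster pictured the carbamate turned square to the ring around nitrogen, with the lone pair out of overlap and N9 gone pyramidal, and laid most of the barrier to that lost donation. The neighbours seemed to matter only a little: the ester on C2 was placed axial, twisting eased what crowding remained, and the withdrawing ester made nitrogen a poorer donor, all of which trimmed the figure. The bare gas phase offered the polar planar form no support, which pulled the same way, and the planar rotamers looked about equal in energy, leaving the choice of start of little weight. Finally, the forecaster reckoned the axis would stretch toward a single bond once its double-bond character was gone.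

Here is what came back. In the starting form C3 stands on the side of O8, and in the final form C2 does. Energies are gas-phase electronic energy, counted from the starting form. The whole turn takes a climb of 15.9 kcal/mol to the saddle point. The barrier rests on a single starting conformer. On the barrier the forecaster gave 14.5 kcal/mol, which is 1.4 kcal/mol too low. The end lies at 0.4 kcal/mol against the start, which counts as level. Only one of the two ways over the top was computed.

Turn now to the geometry. C4-N9 goes from 1.36 Å through 1.43 Å at the top of the barrier to 1.36 Å. On the axis at the saddle point the forecaster said 1.44 Å, which is 0.01 Å too long. The angle sum at N9 is 360° in the starting form, about 335° at the top of the barrier and 360° in the final form. C4-O5 moves from 1.35 Å in the starting form to 1.33 Å at the top of the barrier and to 1.35 Å in the final form. Now follow the neighbours on N9. The torsion O8-C4-N9-C3 reads 59° at the top of the barrier, against about 0° in the starting form and about 180° in the final form. The dihedral angle O8-C4-N9-C2 moves from about 175° through -65° at the top of the barrier to about -5°. At the top of the barrier C3 and C2 straddle the carbonyl plane and lean toward O8. C7-C2 turns as well on the way. The torsion O1-C7-C2-C6 is about 100° in the starting form, 20° at the top of the barrier and about -85° in the final form. The potential imitates ωB97M-V/def2-TZVPD.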